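`CO[C:5]1=[CH:8][C@@H:9](C)[C:3](=O)[O:2][CH2:1]1>>CO[C:5](/[CH:8]=[CH:9]/C)=[CH2:1].O=[C:3]=[O:2]`

`C[C@@H:9]1[CH:8]=[C:5](C(F)(F)F)[CH2:1][O:2][C:3]1=O>>C/[CH:9]=[CH:8]/[C:5](C(F)(F)F)=[CH2:1].O=[C:3]=[O:2]`

Each of the two reactions drawn here, read from left to right, is a retro-hetero-Diels-Alder loss of carbon dioxide from a 3,6-dihydro-2-pyranone to a diene.

Same in both members: the reactant is a six-membered ring with one ring oxygen, an ester group built into the ring and one carbon-carbon double bond. Going round the ring: C1 is a methylene, bonded to the ester oxygen O2; O2 is bonded to the carbonyl carbon C3; C3 is bonded to C9, which carries a methyl group and a hydrogen; C9 is bonded to C8; C8 is double-bonded to C5; C5 closes the ring back to C1. Two bonds break, C9-C3 and C1-O2, and no new bond forms between atoms that were apart. The drawn bond orders change as well: C9-C8 rises to a double bond, C5-C1 rises to a double bond, O2-C3 rises to a double bond, and C8-C5 drops to a single bond. The products are carbon dioxide, made of C3, O2 and the carbonyl oxygen, and an open-chain diene with C1, C5, C8 and C9 in a row, the methyl group still on C9. The one change is the group on C5: the methoxy member has a methoxy group there, the trifluoromethyl member a trifluoromethyl group. C5 is in neither breaking bond; it stands next to C1, whose bond to O2 is lost, and it keeps its group in the diene.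

Electronic energy and the gas phase apply to every barrier here; no structure is optimised anew for either level: the geometries are those of B3LYP-D3(BJ)/def2-SVP; a gap is called only where it is larger than 1.0 kcal/mol; for either member a barrier is the height above the reactant at its lowest located minimum.

At M06-2X/def2-TZVP, the methoxy member has a barrier of 50.9 kcal/mol and the trifluoromethyl member one of 46.5 kcal/mol, a gap of 4.4 kcal/mol with the trifluoromethyl member as the lower.

At ωB97M-V/def2-TZVP one finds a barrier of 49.5 kcal/mol for the methoxy member and of 45.4 kcal/mol for the trifluoromethyl member; between the two lies a gap of 4.1 kcal/mol, the trifluoromethyl member being the lower.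

From M06-2X/def2-TZVP to ωB97M-V/def2-TZVP the methoxy member's barrier moves by -1.4 kcal/mol and the trifluoromethyl member's by -1.1 kcal/mol: the gap (the trifluoromethyl member's barrier less the methoxy member's) goes from -4.4 kcal/mol to -4.1 kcal/mol and so moves by 0.3 kcal/mol.

Taking the counted pairs of the class together, 387 pairs of 306 reactions, barriers move by 1.5 kcal/mol in the median, gaps by 0.2 kcal/mol, each taken without its sign; in eight of ten pairs the gap moves by 0.4 kcal/mol at most; of the 255 pairs whose gap is called at M06-2X/def2-TZVP, the order at ωB97M-V/def2-TZVP is the same in 243, the reverse in none and too close to call in 12; the count takes in this pair too.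

Where a further pair of the class comes in, the gap at M06-2X/def2-TZVP carries over to ωB97M-V/def2-TZVP as it is, within 0.4 kcal/mol in eight cases of ten; a single barrier is another matter: its median move, 1.5 kcal/mol, is at least twice the gap's, 0.2 kcal/mol; how true either level is lies outside these numbers.

With 0.3 kcal/mol, the move of this pair's gap lies within the allowance of 0.4 kcal/mol; and the order stands: the lower barrier is the trifluoromethyl member's at M06-2X/def2-TZVP and at ωB97M-V/def2-TZVP.

How often such an estimate holds was counted on some computed cases of the class; for further cases it may hold less often.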